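What can I say about this barrier before anything is computed for this molecule? I start with the drawings and go step by step.

The two reactants are `C[C:8](C)=[CH:7]N` and `N[CH:4]=[O:9]`. In the enamine, C8 carries two methyl groups and is doubly bonded to C7. C7 carries the amino group. In the formamide, C4 is doubly bonded to O9 and also carries an amino group. The product is `C[C:8]1(C)[C@H:4](N)[O:9][C@H:7]1N`. I trace its ring: C8, C4, O9, C7, and back to C8. That is a ring of four atoms with one oxygen in it. Two new bonds are needed. C8-C4 forms. C7-O9 forms. C8-C7 drops to a single bond. C4-O9 drops to a single bond. At the transition state the reacting atoms form a ring of four atoms. That is the case, read off the structures alone.

Now I look for relatives. What makes a set of reactions one class with this one?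

The members of the class share this much: C8-C4 and C7-O9 form, and C8-C7 and C4-O9 change their bond order, from two reactant molecules, in the RGD1 data set, computed anew at B3LYP-D3(BJ)/def2-SVP. Nothing else is shared by rule. The numbers of the class are counted over 40 of the reactions of this class from the RGD1 data set that we have computed anew, each with a path of our own that joins its two ends.

Before I lean on such a set, I ask how close it comes when it is tested on itself. I fix the convention now: unless something else is named, an energy here is an electronic energy at ωB97M-V/def2-TZVP on geometries from B3LYP-D3(BJ)/def2-SVP in the gas phase, and a barrier is counted from the complex of the two partners. The self-test of the card yields a mean absolute error of 12.3 kcal/mol for the card's own estimate of the barrier in electronic energy (the median of the other members), each member left out in turn. As a count of near hits, for 5% of the members the left-out estimate lies within two kcal/mol of the calculated barrier. I keep both numbers in mind and move on.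

Where does the class sit? My anchor is a median barrier of the class of 58.0 kcal/mol in electronic energy above the complex of the two partners. That is a median over the class as a whole and says nothing yet of my own two molecules in particular.

What does the card say for this reaction, and how did that turn out? For this case, the class card's estimate of 58.7 kcal/mol for the barrier in electronic energy above the complex of the two partners at ωB97M-V/def2-TZVP//B3LYP-D3(BJ)/def2-SVP in the gas phase, made without this reaction, came out 11.0 kcal/mol too high.

Now the reaction's own energies. The path through the saddle point has a barrier of 47.7 kcal/mol in electronic energy above the complex of the two partners at ωB97M-V/def2-TZVP//B3LYP-D3(BJ)/def2-SVP in the gas phase. From end to end I find a reaction energy of 8.5 kcal/mol in electronic energy between the minima at the two ends of the path at ωB97M-V/def2-TZVP//B3LYP-D3(BJ)/def2-SVP in the gas phase.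

The lengths remain. I take the carbon-carbon bond to begin with. How long is it across the class at the saddle points? The spread runs from a 10th-percentile C8-C4 length of 1.68 Å at the transition states of the class through a median C8-C4 length of 1.84 Å to a 90th-percentile C8-C4 length of 2.07 Å. For the carbon-oxygen bond I have only the upper end, a 90th-percentile C7-O9 length of 2.36 Å.

How did the card do on the two lengths of my own reaction? On the carbon-carbon side, the class card's estimate of 1.85 Å for C8-C4 at the transition state, made without this reaction, came out 0.06 Å too long. On the carbon-oxygen side, the class card's estimate of 2.12 Å for C7-O9 at the transition state, made without this reaction, came out 0.09 Å too short. The optimised saddle point itself has lengths of 1.79 Å for C8-C4 and 2.21 Å for C7-O9 at the transition state.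

Which of the two new bonds has come further there? To speak of progress I need a yardstick: the bond orders are of Wiberg's kind, in the IAO basis, at B3LYP-D3(BJ)/def2-SVP. By that yardstick, C8-C4 is further along than C7-O9 at the transition state. And where along the path does the saddle point lie? In the calculation, the saddle point is central.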